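For the reaction `CC[C:8](O)=[O:2].C[CH2:5][OH:4]>>CC[C:8](O)([O:2][CH2:5]C)[OH:4]`, in which propanoic acid and ethanol give one product molecule, how high is the barrier, and what is the reaction energy? Give both in the following convention. The RGD1 data set gives the saddle point and the energies: electronic energies at B3LYP-D3/TZVP in the gas phase, each side as the set optimised it, each molecule on its own. Ours, on the set's geometries, are the bond orders (Wiberg, IAO basis) and the IAO charges, at B3LYP-D3(BJ)/def2-SVP. The set assigned the saddle point to this reaction with a trained classifier, and it reports no path followed from it at a DFT level.

The solution reads the structures side by side. In the reactants C8 is the carboxyl carbon, double-bonded to O2, and it also bears a hydroxyl group and an ethyl group. The alcohol oxygen O4 of the second reactant carries a hydrogen and the methylene carbon C5. In the product O4 sits on C8 as a hydroxyl group, and C5 sits on O2 as part of an ethoxy group. So O4-C8 forms, C5-O2 forms, C5-O4 breaks, and C8-O2 drops to a single bond. The hydrogen stays on O4; what changes its place between the two pictures is the ethyl group.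

What kind of transition state does this require? The reacting atoms C8, O2, C5 and O4 form a ring of four atoms at the saddle point.

Where does C5 stand between its two oxygens, and how close is O4 to C8? The optimised saddle point has O4-C8 at 1.53 Å and C5-O2 at 2.23 Å and C5-O4 at 2.11 Å at the transition state.

How far has each of the two new bonds come? On their shares: O4-C8 has made 78% of its change in bond order, and C5-O2 has made 37% of its change in bond order. For the bond that breaks, C5-O4 has made 64% of its change in bond order. The carbonyl bond shows a C8-O2 bond order of 1.26.

How evenly do the changes run, and where does the saddle point lie between the two sides? The calculation gives a synchronicity of 0.81 at the transition state, and the transition state is central.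

How high is the climb? The computed result is a 68.3 kcal/mol barrier above the separate reactants.

How do the two sides compare in energy? The step has a 4.0 kcal/mol reaction energy. For the back reaction there is a reverse barrier above the product that comes to 64.3 kcal/mol.

The answer: a barrier of 68.3 kcal/mol above the separate reactants at B3LYP-D3/TZVP; a reaction energy of 4.0 kcal/mol at B3LYP-D3/TZVP.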